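`[CH:1]#[N+:3][CH2-:2].COc1ccccc1[C:6]#[C:4]C`

Notes to self. C6 carries an aryl ring with a methoxy group ortho to the alkyne, and C4 carries a methyl group. C1 is the end with one hydrogen, triple-bonded to N3, and C2 is a methylene end on the same nitrogen. N3 bears the positive formal charge and C2 the negative one. The whole reaction, as drawn: `[CH:1]#[N+:3][CH2-:2].COc1ccccc1[C:6]#[C:4]C>>COc1ccccc1[C:6]1=[C:4](C)[CH:1]=[N:3][CH2:2]1`. Two bonds form, C1-C4 and C2-C6. The product holds a five-membered ring. The step drawn here, read from left to right, is a 1,3-dipolar cycloaddition of a nitrile ylide to an alkyne.

What should the barrier look like from the structures alone? The forecaster reasoned that the alkyne would not be electron-poor and that the orbital gap would not be especially favourable. It expected the aryl ring on C6 to stabilise the transition state and to make up part of that. The forecaster thought the ylide would distort cheaply. For the other end of the path, the forecaster reasoned that two pi bonds of a high-energy system would give way to two new sigma bonds, and it expected the reaction to release energy.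

Now the energies. The level is ωB97M-V/def2-TZVP//B3LYP-D3(BJ)/def2-SVP in the gas phase and the energies are given in electronic energy, unless something else is named; a barrier is counted from the separated molecules. The calculation gives a barrier of 10.2 kcal/mol in electronic energy above the separated molecules at ωB97M-V/def2-TZVP//B3LYP-D3(BJ)/def2-SVP in the gas phase. The blind forecast of 13.0 kcal/mol for the barrier in electronic energy above the separated molecules at ωB97M-V/def2-TZVP//B3LYP-D3(BJ)/def2-SVP in the gas phase came out 2.8 kcal/mol too high.

That is the bare electronic number, so next come the other kinds of energy. Zero-point energy is the vibrational energy that every molecule keeps even in its lowest state. With that term in, the saddle point stands at a barrier of 11.3 kcal/mol in electronic energy with zero-point energy above the separated molecules at ωB97M-V/def2-TZVP//B3LYP-D3(BJ)/def2-SVP in the gas phase. Enthalpy comes next, with a barrier of 10.8 kcal/mol in enthalpy above the separated molecules at ωB97M-V/def2-TZVP//B3LYP-D3(BJ)/def2-SVP in the gas phase. Moving to free energy, the harmonic treatment yields a barrier of 23.7 kcal/mol in free energy (harmonic, 1 atm) above the separated molecules at ωB97M-V/def2-TZVP//B3LYP-D3(BJ)/def2-SVP in the gas phase. Grimme's treatment of the low modes brings a barrier of 23.8 kcal/mol in free energy (low modes after Grimme, 1 atm) above the separated molecules at ωB97M-V/def2-TZVP//B3LYP-D3(BJ)/def2-SVP in the gas phase. The standard state enters with a barrier of 21.8 kcal/mol in free energy (harmonic, 1 M) above the separated molecules at ωB97M-V/def2-TZVP//B3LYP-D3(BJ)/def2-SVP in the gas phase. The same standard state with Grimme's low modes leaves a barrier of 21.9 kcal/mol in free energy (low modes after Grimme, 1 M) above the separated molecules at ωB97M-V/def2-TZVP//B3LYP-D3(BJ)/def2-SVP in the gas phase.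

Back to electronic energy, for the same geometries at other levels. With the saddle point and the minima on both sides kept as optimised at B3LYP-D3(BJ)/def2-SVP, the barrier in electronic energy above the separated molecules in the gas phase comes to 7.4 kcal/mol at B3LYP-D3(BJ)/def2-SVP, 9.3 kcal/mol at B3LYP-D3(BJ)/def2-TZVP, 6.5 kcal/mol at PBE0-D3(BJ)/def2-SVP, 10.0 kcal/mol at ωB97X-D/def2-SVP and 10.2 kcal/mol at ωB97M-V/def2-TZVP. Now each one against the geometry's own level, basis set first.

Set against B3LYP-D3(BJ)/def2-SVP, B3LYP-D3(BJ)/def2-TZVP//B3LYP-D3(BJ)/def2-SVP raises the barrier, counted from the separated molecules, by 1.9 kcal/mol, both in electronic energy in the gas phase. Then the two other functionals. Set against B3LYP-D3(BJ)/def2-SVP, PBE0-D3(BJ)/def2-SVP//B3LYP-D3(BJ)/def2-SVP moves the barrier, counted from the separated molecules, by 0.9 kcal/mol, which counts as about the same, both in electronic energy in the gas phase. Set against B3LYP-D3(BJ)/def2-SVP, ωB97X-D/def2-SVP//B3LYP-D3(BJ)/def2-SVP raises the barrier, counted from the separated molecules, by 2.6 kcal/mol, both in electronic energy in the gas phase.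

Last come the continuum models. Going from the gas phase to a conductor-like polarizable continuum model of acetonitrile at B3LYP-D3(BJ)/def2-SVP, in electronic energy, raises the barrier, counted from the separated molecules, by 2.9 kcal/mol, and going from the gas phase to the SMD (solvation model based on density) continuum model of acetonitrile at B3LYP-D3(BJ)/def2-SVP, in electronic energy, raises the barrier, counted from the separated molecules, by 2.9 kcal/mol. For the other solvent, going from the gas phase to a conductor-like polarizable continuum model of toluene at B3LYP-D3(BJ)/def2-SVP, in electronic energy, raises the barrier, counted from the separated molecules, by 1.6 kcal/mol, and going from the gas phase to the SMD (solvation model based on density) continuum model of toluene at B3LYP-D3(BJ)/def2-SVP, in electronic energy, raises the barrier, counted from the separated molecules, by 1.9 kcal/mol.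

Where does the step lead? The path shows a -83.1 kcal/mol reaction energy in electronic energy between the minima at the two ends of the path at B3LYP-D3(BJ)/def2-SVP in the gas phase. It also shows a -88.0 kcal/mol reaction energy in electronic energy between the minima at the two ends of the path at ωB97M-V/def2-TZVP//B3LYP-D3(BJ)/def2-SVP in the gas phase. The step has a -93.5 kcal/mol reaction energy in electronic energy between the separate, relaxed molecules of the two sides at ωB97M-V/def2-TZVP//B3LYP-D3(BJ)/def2-SVP in the gas phase. The blind forecast of -68.0 kcal/mol for the reaction energy in electronic energy between the separate, relaxed molecules of the two sides at ωB97M-V/def2-TZVP//B3LYP-D3(BJ)/def2-SVP in the gas phase came out 25.5 kcal/mol too high.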